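In `O=[N+]([O-])c1cccc([C:7]#[CH:4])c1.C1CO[BH:8]O1>>O=[N+]([O-])c1cccc(/[CH:7]=[CH:4]/[B:8]2OCCO2)c1`, C7 bears the aryl ring and C4, the end of the alkyne, bears one hydrogen, while B8 bears H8 and two oxygens. As drawn, from left to right, this step is a hydroboration of an alkyne by a free monomeric borane, boron and hydrogen adding to one side over four centres.

The first molecule is a benzene ring with two substituents meta to each other, the nitro group and the ethynyl group. The nitro group is drawn with a formal positive charge on nitrogen and a formal negative charge on one of its two oxygens. The second molecule, the borane, is a saturated ring of five atoms: two oxygens flank the boron, and a bridge of two methylene carbons joins those oxygens on the far side. The product side holds a single molecule, an alkene whose two double-bonded carbons are C7 and C4. Two bonds are new, C4-B8 and C7-H8. One bond is gone, B8-H8, as H8 passes from B8 to C7. C4-C7 is drawn triple in the alkyne and double in the product. Each alkene carbon in the product holds one hydrogen. B8 has three neighbours in the product, C4 and the two ring oxygens. The double bond is drawn with the aryl ring and the boron-containing ring on opposite sides, which puts H8 and B8 on the same side.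

The energies are electronic, in the gas phase; one set of geometries, optimised at B3LYP-D3(BJ)/def2-SVP, serves both levels; reaction energies are differences between the separate, relaxed molecules of the two sides. For this step the calculation gives a reaction energy of -50.7 kcal/mol at B3LYP/def2-SVP and of -54.9 kcal/mol at B3LYP-D3(BJ)/def2-SVP: a shift of -4.2 kcal/mol. For this class (155 counted steps), the median shift is -5.3 kcal/mol and eight of ten fall between -7.7 kcal/mol and -4.1 kcal/mol; this step, one of those counted, lies inside that span. For a further step in this class, take 5.3 kcal/mol off the value at B3LYP/def2-SVP, and the result estimates that step's reaction energy at B3LYP-D3(BJ)/def2-SVP, allowing 2.4 kcal/mol (how far that span reaches from its median); the margin is on the shift between the two levels alone, not on how accurate either level is. For this step the rule yields -50.7 kcal/mol less 5.3 kcal/mol, that is -56.0 kcal/mol, where B3LYP-D3(BJ)/def2-SVP gives -54.9 kcal/mol, a gap of 1.1 kcal/mol, inside the margin; without the median shift the two values lie 4.2 kcal/mol apart.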